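What happens to the bonds in `C[C:9]#[N+:1][C-:6](C1OCCO1)[CH:10]=[C:5](C)[CH3:7]>>C/[CH:9]=[N:1]/[C:6](C1OCCO1)=[CH:10]\[C:5](C)=[CH2:7]`, and what barrier does this step have?

H7-C9 has to form and H7-C7 has to break. As drawn, from left to right, this step is a [1,6] shift of hydrogen from a methyl group, cis to the dipole on the far carbon of the vinyl group, to the nitrile carbon of a C-vinyl nitrile ylide, giving a 2-azatriene. In the reactant, C9 carries a methyl group and a triple bond to N1, which has a formal positive charge. N1 is joined by a single bond to C6, which has a formal negative charge. C6 also bears a dioxolane ring, attached through the ring carbon between its two oxygens, and the vinyl carbon C10, which carries one hydrogen and a double bond to C5. C5 bears two methyl groups, and C7 is the one that gives up H7. In the product, C9 bears the former H7 beside its methyl group and has a double bond to N1. C10-C6 rises to a double bond, C5-C10 drops to a single bond, and C7-C5 rises to a double bond, with C7 now a methylene end.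

Both barriers are electronic energies in the gas phase, counted from the reactant at its lowest located minimum, on geometries from B3LYP-D3(BJ)/def2-SVP. Between B3LYP-D3(BJ)/def2-SVP and B3LYP-D3(BJ)/def2-TZVP this step's barrier moves by +0.5 kcal/mol: from 13.6 kcal/mol to 14.1 kcal/mol. In its class 166 steps are computed alike, median move +1.4 kcal/mol; eight of ten are found in the span from +1.1 kcal/mol to +1.7 kcal/mol: this step lies under the lower end of that span. On a next step computed alike the B3LYP-D3(BJ)/def2-SVP barrier and the class's median together estimate the barrier that B3LYP-D3(BJ)/def2-TZVP would give, allowance 0.3 kcal/mol: in eight of ten cases or more a counted step stayed within the allowance. The bare distance between this step's two barriers is 0.5 kcal/mol; after the median is added the sum, 15.0 kcal/mol, stands 0.9 kcal/mol away, outside the allowance; here the barrier at B3LYP-D3(BJ)/def2-SVP taken as it is lies nearer than the sum. This step is one of the 166 steps counted.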